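Which bonds have to be made and broken in `O=[C:5]=[CH2:4].CC(C)(C)[CH:9]=[C:3]=O>>CC(C)(C)[C@H:9]1[C:5](=O)[CH2:4][C:3]1=O`? Two carbon-carbon bonds have to be made, C4-C3 and C5-C9. C4-C5 drops to a single bond. C9-C3 drops to a single bond. Neither molecule gives up an atom, and every atom of both molecules is present in the product.

What does each molecule bring to these bonds? In `[CH2:4]=[C:5]=O` a chain of three atoms runs from the methylene carbon C4 through C5 to an oxygen, with a double bond at each link. In `CC(C)(C)[CH:9]=[C:3]=O` a chain of the same kind runs from C9 through C3 to an oxygen. C9 carries one hydrogen and the tert-butyl group, and these are the one difference between the two molecules as drawn.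

How are the atoms paired? Each new bond joins the end carbon of one molecule to the central carbon of the other. C4, the methylene end, bonds to C3, the central carbon of the substituted molecule. C9, the substituted end, bonds to C5, the central carbon of the other molecule. Head meets tail twice, and the two chains close on each other.

What stands at the end? The product `CC(C)(C)[CH:9]1[C:5](=O)[CH2:4][C:3]1=O` is a four-membered ring of carbon atoms, running C9, C5, C4, C3 and back to C9. Both carbonyl groups survive as drawn, on C5 and on C3, and these two ring atoms face each other across the ring. Between them lie the methylene carbon C4 on one side and C9, with its hydrogen and tert-butyl group, on the other. No hydrogen changes its carbon.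

How high is the barrier between the two molecules and this ring?

Each number in a solvent rests on single points at the gas-phase geometries, in electronic energy at B3LYP-D3(BJ)/def2-SVP, and is set against the gas phase; the barrier is counted from the complex of the two partners; up to 0.5 kcal/mol counts as about the same. The calculation gives a barrier of 21.1 kcal/mol in the gas phase.

In acetonitrile the conductor-like model lowers the barrier by 5.9 kcal/mol and SMD lowers it by 6.8 kcal/mol. In toluene the conductor-like model lowers the barrier by 3.1 kcal/mol and SMD lowers it by 3.7 kcal/mol. Of the two solvents in the conductor-like model, acetonitrile gives the lower barrier, by 2.8 kcal/mol.

By charge is meant the IAO charge. The labelled atoms are C3, C4, C5 and C9 as drawn: C4-C3 forms, C5-C9 forms, C4-C5 drops to a single bond and C9-C3 drops to a single bond. Signs aside, the labelled atoms bear 0.21 e less charge at the transition state than at the reactant end of the path. In every 100 steps computed alike whose labelled atoms bear over 0.10 e less charge, signs aside, at the transition state, acetonitrile in the conductor-like model lowers the barrier in 31, raises it in 33 and leaves it about the same in 36: this step belongs to the 31 with the lower barrier; in SMD acetonitrile lowers this step's barrier.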